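In `CCOC(=O)[C@@H:4]1[CH2:8][C:9](c2ccccc2)=[N:1]1>>CCOC(=O)/[CH:4]=[N:1]\[C:9](c1ccccc1)=[CH2:8]`, an ethyl ester group sits on C4, which also carries one hydrogen, and a phenyl group sits on C9. C8, the ring atom between them, is a methylene carbon with two hydrogens and no other group. The reactant is a single four-membered ring of three carbons and one nitrogen, and that ring holds one double bond, between a carbon and the nitrogen. In the drawing, C4 is a stereocentre, joined to N1 on one side and to C8 on the other, while C9 is joined to N1 by the double bond and to C8 by a single bond. The reaction opens the ring at the carbon-carbon bond that lies across from the nitrogen: C8-C4 breaks. One bond breaks and none forms between atoms that were apart in the reactant; the remaining changes lie in bonds already present. N1-C4 rises to a double bond. C8-C9 rises to a double bond as well, and C9-N1 drops to a single bond. The product is an open chain in which N1 links two carbon-based double-bond units: C8 is now a methylene end, and C4 now bears a double bond to N1, with the ester group and C9 on the same side of it as drawn.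

A card (a summary in numbers, counted over reactions of one class) of this reaction's class rests on 46 reactions that we have computed ourselves; each is, as drawn, a four-electron ring opening of a 1-azetine; these reactions all start from a 1-azetine with a methoxy or phenyl group at position 2 and a group at position 4, or a 4-methyl-1-azetine with a second group at position 4; of each the card counts the path that forms the new carbon-nitrogen double bond in the (Z) form. The level is ωB97M-V/def2-TZVP//B3LYP-D3(BJ)/def2-SVP in the gas phase, the energies are electronic, and a barrier counts from the minimum at the reactant end of the path. On the card the middle eight tenths of the barriers run from 35.7 kcal/mol to 41.6 kcal/mol, around a median of 37.6 kcal/mol. As an estimate for a member left out, the median of the others has a mean absolute error of 1.8 kcal/mol; for 65% of the members it lies within two kcal/mol. For this reaction, left out of the count, the card says 37.7 kcal/mol. 36.4 kcal/mol is the barrier from this reaction's own calculation. Held against the range that eight in ten of the card's barriers fill, this barrier lies inside it. The estimate missed by 1.3 kcal/mol, too high; that is smaller than the card's mean error of 1.8 kcal/mol. At the saddle point, C8-C4: between 2.15 Å and 2.19 Å in eight of ten of the card's reactions, 2.17 Å by the card's estimate, 2.15 Å in the calculation.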